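In `C[C:6]([CH3:8])=[CH:7][CH-:9][N+:10]#[C:5]c1cccc(Cl)c1` the carbon C5 carries a phenyl ring with a chlorine at the meta position, and a triple bond joins C5 to N10, which bears the formal positive charge. Next to N10 stands C9, with the formal negative charge, and C9 is joined through C7 to C6. C6 carries two methyl groups, and C8 is the carbon of one of them. H8 is one of the hydrogens on C8. The chain between C8 and C5 runs through C6, C7, C9 and N10.

The reaction as drawn is `C[C:6]([CH3:8])=[CH:7][CH-:9][N+:10]#[C:5]c1cccc(Cl)c1>>C[C:6](=[CH2:8])/[CH:7]=[CH:9]\[N:10]=[CH:5]\c1cccc(Cl)c1`. As drawn, from left to right, this step is a [1,6] shift of hydrogen from a methyl group, cis to the dipole on the far carbon of the vinyl group, to the nitrile carbon of a C-vinyl nitrile ylide, giving a 2-azatriene.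

The two sides show which bonds change. H8-C8 breaks and H8-C5 forms. C8-C6 rises to a double bond, C7-C9 rises to a double bond, and C6-C7 drops to a single bond. On the right, the carbon-nitrogen triple bond of the reactant appears as a double bond, and both formal charges are gone.

The drawing stops there. How high is the saddle point between these two structures? Does that height depend on where the count starts, and on the method? And where does the step end?

A height needs a zero and a method. The level is ωB97M-V/def2-TZVP//B3LYP-D3(BJ)/def2-SVP in the gas phase, the energies are given in electronic energy and a barrier is counted from the reactant at its lowest located minimum, unless something else is named. The calculation finds a barrier of 15.5 kcal/mol above the reactant at its lowest located minimum, in electronic energy at ωB97M-V/def2-TZVP//B3LYP-D3(BJ)/def2-SVP in the gas phase.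

Does the number change with the starting point? The path has a minimum of its own at its reactant end, and this minimum serves as a second zero. The step then has a barrier of 13.8 kcal/mol above the minimum at the reactant end of the path, in electronic energy at ωB97M-V/def2-TZVP//B3LYP-D3(BJ)/def2-SVP in the gas phase.

How does the number depend on the method, with the structures held in place? Level after level on the same structures (the saddle point and the minima on both sides, from B3LYP-D3(BJ)/def2-SVP), the barrier in electronic energy above the reactant at its lowest located minimum in the gas phase reads 12.6 kcal/mol at B3LYP-D3(BJ)/def2-SVP, 15.9 kcal/mol at M06-2X/6-311+G(d,p), 12.3 kcal/mol at PBE0-D3(BJ)/def2-TZVP, 13.2 kcal/mol at ωB97X-D/def2-SVP and 15.5 kcal/mol at ωB97M-V/def2-TZVP.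

And measured against the method that produced the geometries? With B3LYP-D3(BJ)/def2-SVP as the reference, M06-2X/6-311+G(d,p)//B3LYP-D3(BJ)/def2-SVP gives a barrier, counted from the reactant at its lowest located minimum, that is 3.3 kcal/mol higher, in electronic energy in the gas phase. In the same comparison, with B3LYP-D3(BJ)/def2-SVP as the reference, PBE0-D3(BJ)/def2-TZVP//B3LYP-D3(BJ)/def2-SVP moves the barrier, counted from the reactant at its lowest located minimum, by no more than 0.3 kcal/mol, in electronic energy in the gas phase: the two values count as about the same. The third comparison runs alike: with B3LYP-D3(BJ)/def2-SVP as the reference, ωB97X-D/def2-SVP//B3LYP-D3(BJ)/def2-SVP moves the barrier, counted from the reactant at its lowest located minimum, by no more than 0.6 kcal/mol, in electronic energy in the gas phase: the two values count as about the same.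

What does a surrounding continuum do to the count? The barrier, counted from the reactant at its lowest located minimum, rises by 1.2 kcal/mol on the way from the gas phase into a conductor-like polarizable continuum model of acetonitrile, at B3LYP-D3(BJ)/def2-SVP, in electronic energy. With the second model of that solvent, the barrier, counted from the reactant at its lowest located minimum, rises by 1.8 kcal/mol on the way from the gas phase into the SMD (solvation model based on density) continuum model of acetonitrile, at B3LYP-D3(BJ)/def2-SVP, in electronic energy. The other solvent comes next: the barrier, counted from the reactant at its lowest located minimum, moves by 0.6 kcal/mol on the way from the gas phase into a conductor-like polarizable continuum model of toluene, at B3LYP-D3(BJ)/def2-SVP, in electronic energy: the two values count as about the same. Its second model gives this result: the barrier, counted from the reactant at its lowest located minimum, rises by 1.2 kcal/mol on the way from the gas phase into the SMD (solvation model based on density) continuum model of toluene, at B3LYP-D3(BJ)/def2-SVP, in electronic energy.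

What remains is the structure on the right, with the former H8 on C5.

The step ends with a reaction energy that comes to -23.6 kcal/mol between the minima at the two ends of the path, in electronic energy at ωB97M-V/def2-TZVP//B3LYP-D3(BJ)/def2-SVP in the gas phase.

The path also shows a reaction energy that comes to -18.4 kcal/mol between the minima at the two ends of the path, in electronic energy at B3LYP-D3(BJ)/def2-SVP in the gas phase.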